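As drawn, both reactions start from the same dipole, `C/[N+:8]([CH2-:2])=[CH:3]/[C:1](C)=O`. An acetyl group sits on its C3 and a methyl group on N8, and C2 is the methylene end. The methyl member is the reaction `C/[N+:8]([CH2-:2])=[CH:3]/[C:1](C)=O.C[CH:4]=[CH2:7]>>C[N:8]1[CH2:2][CH2:7][C@H:4](C)[C@H:3]1[C:1](C)=O`. In the methoxycarbonyloxy member the alkene is `COC(=O)O[CH:4]=[CH2:7]`, and the rest of the drawing is the same. In each member C3-C4 forms and C2-C7 forms, and the new ring closes through N8. The one change sits on C4, an atom that gains a bond: it carries a methyl group in one member and a methoxycarbonyloxy group, attached through oxygen, in the other. In the product the acetyl group and the varied group stand on adjacent ring atoms, C3 and C4.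

The forecaster reasoned that the acetyl group would pull electron density out of the dipole and make it an electrophilic partner. It expected the oxygen on C4 to polarize the double bond and to raise the filled orbital of the alkene. The forecaster judged that this polarization would suit such a dipole better than the weak donation of a methyl group. It also thought that the size of the methoxycarbonyloxy group should erode some of that advantage, and that the oxygen-bearing C4 next to C3 would be a poor pairing of the termini. The forecaster reasoned that this erosion would stop short of cancelling the advantage. The forecaster expected the methoxycarbonyloxy member to have the lower barrier and guessed a definite gap between the two.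

Unless the sentence names something else, read every energy as electronic energy at ωB97M-V/def2-TZVP on geometries from B3LYP-D3(BJ)/def2-SVP in the gas phase and every barrier as measured from the separated molecules. The blind forecast that the methoxycarbonyloxy member would have the lower barrier holds: the barrier in electronic energy above the separated molecules at ωB97M-V/def2-TZVP//B3LYP-D3(BJ)/def2-SVP in the gas phase for the methyl member, 6.7 kcal/mol, is higher than that for the methoxycarbonyloxy member, 3.0 kcal/mol. As to the size of the gap, the blind forecast of 2.0 kcal/mol for the gap by which the methoxycarbonyloxy member would lie below the other, both barriers taken in electronic energy above the separated molecules at ωB97M-V/def2-TZVP//B3LYP-D3(BJ)/def2-SVP in the gas phase, came out 1.7 kcal/mol too small, which counts as a hit. The barrier in electronic energy above the separated molecules at ωB97M-V/def2-TZVP//B3LYP-D3(BJ)/def2-SVP in the gas phase of the methoxycarbonyloxy member lies 3.7 kcal/mol below that of the methyl member. In the calculation, the barrier in electronic energy above the separated molecules at B3LYP-D3(BJ)/def2-SVP in the gas phase for the methyl member, 2.7 kcal/mol, is higher than that for the methoxycarbonyloxy member, -2.0 kcal/mol.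

At the transition states, the bond to ask about next is C3-C4, which ends on the carbon carrying the varied group. C3-C4 at the transition state of the methyl member, 2.53 Å, is longer than that bond at the transition state of the methoxycarbonyloxy member, 2.46 Å. The other new bond, C2-C7, joins the two methylene ends. Inside each member the optimised structure sets the two distances side by side: C2-C7 at the transition state of the methyl member, 2.20 Å, is shorter than C3-C4, 2.53 Å, and C3-C4 at the transition state of the methoxycarbonyloxy member, 2.46 Å, is longer than C2-C7, 2.22 Å. Bond orders are Wiberg bond orders in the IAO basis, at B3LYP-D3(BJ)/def2-SVP. Across the remaining measures of the two bonds, the two members are about the same in the C2-C7 distance, the mean share of their change in bond order that the two forming bonds have made and the synchronicity, all at the transition state. Along the path, the transition state is early in both members. At the end of the step, the reaction energy in electronic energy between the separate, relaxed molecules of the two sides at ωB97M-V/def2-TZVP//B3LYP-D3(BJ)/def2-SVP in the gas phase for the methyl member, -57.3 kcal/mol, is higher than that for the methoxycarbonyloxy member, -58.4 kcal/mol.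

Does the C3-C4 distance at the transition state go along with the barrier here?

In this pair the lower barrier in electronic energy above the separated molecules at ωB97M-V/def2-TZVP//B3LYP-D3(BJ)/def2-SVP in the gas phase goes with the shorter C3-C4 distance at the transition state.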